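`CO[C:6]([O:2][CH2:4][C:9](O[Si](C)(C)C)=[CH2:1])=[S:3]>>CO[C:6](=[O:2])[S:3][CH2:1][C:9](O[Si](C)(C)C)=[CH2:4]`

`CO[C:6]([O:2][CH2:4][C:9](c1ccccc1)=[CH2:1])=[S:3]>>CO[C:6](=[O:2])[S:3][CH2:1][C:9](c1ccccc1)=[CH2:4]`

The pair shown is made of two reactions of a single class: from left to right as drawn, a [3,3] rearrangement of an O-allylic thiono compound to the S-allylic thiolo compound, drawn as one step each time.

A single group is changed between the two structures: C9 carries a trimethylsiloxy group in the trimethylsiloxy member and a phenyl group in the phenyl member, bonded to C9 through its oxygen in the one case and through a ring carbon in the other. Each side of each reaction holds one molecule. On the left-hand side of both members, the three-carbon unit C4, C9, C1 is attached through its methylene carbon C4 to O2, and C1 is the terminal methylene carbon of the alkene. On the right-hand side, the same unit is attached through C1 to S3, and C4 is the terminal methylene carbon. For both members the right-hand side has the new bond S3-C1, and O2-C4 is lost. C6-O2 and C4-C9 are single bonds on the left-hand side and double bonds on the right-hand side. S3-C6 and C9-C1 are double bonds on the left-hand side and single bonds on the right-hand side. The changed group sits on C9 on both sides, an atom whose bonds to C4 and C1 both change. C9 stands two bonds from O2 on the left-hand side and two bonds from S3 on the right-hand side.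

Both reaction energies are defined alike: the difference between the reactant and the product, each at its lowest located minimum, with the left-hand side subtracted; what is compared throughout is the electronic reaction energy in the gas phase; reactants and products keep the structures optimised at B3LYP-D3(BJ)/def2-SVP, at whichever level their energy is computed; two reaction energies within 1.0 kcal/mol of each other are too close to call; otherwise the more negative one is named as the lower. The trimethylsiloxy member has a reaction energy of -16.6 kcal/mol at B3LYP-D3(BJ)/def2-SVP, the phenyl member one of -15.3 kcal/mol; the trimethylsiloxy member's reaction energy is the lower of the two, by 1.3 kcal/mol. At B3LYP-D3(BJ)/def2-TZVP the reaction energy of the trimethylsiloxy member is -19.5 kcal/mol and that of the phenyl member -17.8 kcal/mol: the trimethylsiloxy member is lower in reaction energy by 1.7 kcal/mol. On paper, the phenyl member's reaction forwards and the trimethylsiloxy member's backwards add up to an exchange, whose energy is the phenyl member's reaction energy less the trimethylsiloxy member's. The shifts from B3LYP-D3(BJ)/def2-SVP to B3LYP-D3(BJ)/def2-TZVP are -2.9 kcal/mol (the trimethylsiloxy member) and -2.5 kcal/mol (the phenyl member); with its sign, the difference is +1.3 kcal/mol before and +1.7 kcal/mol after the change, 0.4 kcal/mol apart. From 121 reactions of this class 143 pairs were formed and counted: 0.4 kcal/mol is the median size of a difference's change, 2.5 kcal/mol that of a reaction energy's shift; in eight pairs out of ten the change is 0.7 kcal/mol or less; for the 64 pairs that can be ranked at B3LYP-D3(BJ)/def2-SVP, the ranking at B3LYP-D3(BJ)/def2-TZVP is the same in 52, reversed in none and too close to call in 12; this pair is part of that count. For one more pair from the class, the difference at B3LYP-D3(BJ)/def2-SVP is kept as the estimate at B3LYP-D3(BJ)/def2-TZVP, with 0.7 kcal/mol either way covering eight cases out of ten; the ranking is kept in 52 of 64 ranked pairs; for a single reaction energy the median shift is 2.5 kcal/mol, two times the difference's 0.4 kcal/mol or more; agreement between the two settings is counted; the accuracy of either level is a separate matter. In this pair the difference changes by 0.4 kcal/mol, within the rule's 0.7 kcal/mol; the ranking is the same both times: the trimethylsiloxy member lies lower at B3LYP-D3(BJ)/def2-SVP and at B3LYP-D3(BJ)/def2-TZVP.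

How often such an estimate holds was counted on some computed cases of the class; for further cases it may hold less often.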